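`C[C:2]#[CH:6].COC(OC)[S:7][OH:1]>>COC(OC)[S@@:7]([C:2](C)=[CH2:6])=[O:1]`

`C[C:2]#[CH:6].C1CCC([S:7][OH:1])C1>>C[C:2](=[CH2:6])[S@:7](C1CCCC1)=[O:1]`

Taken from left to right as drawn, the one reaction is a syn addition of a sulfenic acid to an alkyne over five centres, giving the vinyl sulfoxide and so is the other.

The single change between the two structures is the group on S7: a dimethoxymethyl group in the dimethoxymethyl member, a cyclopentyl group in the cyclopentyl member. On the left-hand side of each reaction stand two molecules: the alkyne, whose internal carbon C2 bears a methyl group and whose terminal carbon C6 bears one hydrogen, and a sulfenic acid, in which S7 is bound to O1 and O1 carries H1. On the right-hand side stands one molecule, the vinyl sulfoxide. Two bonds are new there, C6-H1 and C2-S7, and O1-H1 is gone. The triple bond C6-C2 of the left-hand side is a double bond on the right-hand side, with C6 as a methylene end, and the single bond S7-O1 becomes a double bond as drawn. The changed group stands directly on S7, an atom whose bonds change: S7 has O1 and this group on the left-hand side, and O1, this group and C2 on the right-hand side. In the dimethoxymethyl member, the carbon on S7 bears two methoxy groups, whose oxygens are one carbon removed from S7. In the cyclopentyl member, the carbon on S7 is a ring carbon.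

In the solvent model no structure is relaxed again: reactants and products stand as optimised in the gas phase; reaction energies are ranked with their signs, the more negative being the lower, and not ranked at 1.0 kcal/mol or less apart; a reaction energy is, for both members, the difference between the separate, relaxed molecules of the two sides, left-hand side subtracted from right-hand side; only the medium changes; the reaction energies stay electronic and at B3LYP-D3(BJ)/def2-SVP.

In the gas phase, -26.2 kcal/mol is computed as the reaction energy of the dimethoxymethyl member, -27.5 kcal/mol as that of the cyclopentyl member: a difference of 1.3 kcal/mol, and the cyclopentyl member lies lower.

The dimethoxymethyl member's reaction energy in a conductor-like polarizable continuum model of toluene amounts to -25.0 kcal/mol, the cyclopentyl member's to -26.8 kcal/mol: the cyclopentyl member is lower in reaction energy by 1.8 kcal/mol.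

The difference, the cyclopentyl member's reaction energy less the dimethoxymethyl member's, is itself a reaction energy: that of a formal exchange, the cyclopentyl member's reaction run forwards and the dimethoxymethyl member's run backwards.

Putting the conductor-like model of toluene in place of the gas phase shifts the dimethoxymethyl member's reaction energy by +1.2 kcal/mol and the cyclopentyl member's by +0.7 kcal/mol; the difference was -1.3 kcal/mol and becomes -1.8 kcal/mol: a change of 0.5 kcal/mol.

For this class the count runs over 217 pairs, which draw on 172 reactions: a pair's difference changes by a median of 0.3 kcal/mol, against 0.5 kcal/mol for a reaction energy alone, both as sizes; in eight pairs out of ten the change is 0.5 kcal/mol or less; for the 144 pairs that can be ranked in the gas phase, the ranking in the conductor-like model of toluene is the same in 137, reversed in none and too close to call in 7; that count includes this pair.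

If a further pair from the class is to be judged, the difference in the gas phase is kept as the estimate in the conductor-like model of toluene, with 0.5 kcal/mol either way covering eight cases out of ten; the lower member stays the lower in 137 of 144 pairs that can be ranked; single reaction energies are shifted more, but less than twice as much: 0.5 kcal/mol against 0.3 kcal/mol in the median; whether the continuum model is right in itself, these counts do not say.

This pair: a change of 0.5 kcal/mol in the difference, within the 0.5 kcal/mol that covers eight pairs in ten; the ranking is the same both times: the cyclopentyl member lies lower in the gas phase and in the conductor-like model of toluene.

How often such an estimate holds was counted on some computed cases of the class; for further cases it may hold less often.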